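`CN(C)/[CH:4]=[CH:5]/[CH:7]=[CH2:6].O=[N+]([O-])[CH:9]=[CH2:2]`

Start with the ring of six reacting atoms at the transition state: C4, C5, C7 and C6 from one molecule, C9 and C2 from the other. Trace it in the labelled reaction, `CN(C)/[CH:4]=[CH:5]/[CH:7]=[CH2:6].O=[N+]([O-])[CH:9]=[CH2:2]>>CN(C)[C@@H:4]1[CH:5]=[CH:7][CH2:6][C@H:9]([N+](=O)[O-])[CH2:2]1`. The diene `CN(C)/[CH:4]=[CH:5]/[CH:7]=[CH2:6]` carries a dimethylamino group on C4. The alkene `O=[N+]([O-])[CH:9]=[CH2:2]` carries a nitro group on C9.

What must happen for the product `CN(C)[C@@H:4]1[CH:5]=[CH:7][CH2:6][C@H:9]([N+](=O)[O-])[CH2:2]1` to appear? Two bonds form: C6-C9 forms, and C4-C2 forms. Inside the diene, C6-C7 drops to a single bond, C5-C4 drops to a single bond, and C7-C5 rises to a double bond. In the alkene, C9-C2 drops to a single bond. The shape of the transition state is endo.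

You now know which bonds change. How high is the saddle point? And does one saddle point have one barrier, or several? Before any value can be quoted, you need a convention, and here it is: unless something else is named, an energy here is an electronic energy at ωB97M-V/def2-TZVP on geometries from B3LYP-D3(BJ)/def2-SVP in the gas phase, and a barrier is counted from the separated molecules.

Under that convention the calculation finds a barrier in electronic energy above the separated molecules at ωB97M-V/def2-TZVP//B3LYP-D3(BJ)/def2-SVP in the gas phase that comes to 16.0 kcal/mol.

Is that the only value you can quote for this saddle point? Keep the structures fixed and change the method alone. Set side by side, on the geometries optimised at B3LYP-D3(BJ)/def2-SVP, the saddle point's and those of the minima on both sides, the barrier in electronic energy above the separated molecules in the gas phase comes to 9.2 kcal/mol at B3LYP-D3(BJ)/def2-SVP, 13.7 kcal/mol at B3LYP-D3(BJ)/def2-TZVP, 14.6 kcal/mol at M06-2X/def2-TZVP, 17.1 kcal/mol at ωB97X-D/def2-TZVP and 16.0 kcal/mol at ωB97M-V/def2-TZVP.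

How does each of these stand against the method that produced the geometries? Take the change of basis set to begin with: in electronic energy in the gas phase, the change from B3LYP-D3(BJ)/def2-SVP to B3LYP-D3(BJ)/def2-TZVP//B3LYP-D3(BJ)/def2-SVP raises the barrier, counted from the separated molecules, by 4.5 kcal/mol. Now change the functional as well: in electronic energy in the gas phase, the change from B3LYP-D3(BJ)/def2-SVP to M06-2X/def2-TZVP//B3LYP-D3(BJ)/def2-SVP raises the barrier, counted from the separated molecules, by 5.4 kcal/mol. And with one further functional, in electronic energy in the gas phase, the change from B3LYP-D3(BJ)/def2-SVP to ωB97X-D/def2-TZVP//B3LYP-D3(BJ)/def2-SVP raises the barrier, counted from the separated molecules, by 7.8 kcal/mol.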